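`C[SiH:4](C)[CH2:5][C:6](c1ccc(C=O)cc1)=[O:7]`

Si4-O7 has to be made and Si4-C5 has to be broken, in this reaction: `C[SiH:4](C)[CH2:5][C:6](c1ccc(C=O)cc1)=[O:7]>>C[SiH:4](C)[O:7][C:6](c1ccc(C=O)cc1)=[CH2:5]`. The step drawn here, read from left to right, is a 1,3-shift of a silyl group from carbon to oxygen.

Notes on the reactant. It is a ketone with a silicon-bearing carbon next to the carbonyl carbon. C6 is the carbonyl carbon: it has its double bond to O7, a single bond to C5, and a single bond to a benzene ring. C5 is a methylene carbon with two hydrogens, sitting between C6 and Si4. Si4 carries two methyl groups and one hydrogen, and its fourth bond goes to C5. So the silyl group here is a dimethylsilyl group, and it stays whole through the step. In the reactant, Si4 has no bond to O7; the connection between them runs through C5 and C6. Neither side carries a formal charge.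

Bond by bond: Si4-O7 forms, Si4-C5 breaks, C5-C6 rises to a double bond, and C6-O7 drops to a single bond. No hydrogen changes its atom: the two on C5 stay there, and the one on Si4 stays there too.

The product is a silyl enol ether. New in it are the Si4-O7 bond and the C5-C6 double bond, which leaves C5 as a terminal methylene end and O7 as the link between C6 and Si4.

Keep an eye on the rest of the molecule. The benzene ring has a second substituent, a formyl group para to C6, and this aldehyde group is drawn unchanged on both sides of the arrow.

Gas phase, electronic energies, barriers from the reactant at its lowest located minimum; the geometries come from B3LYP-D3(BJ)/def2-SVP. Between B3LYP-D3(BJ)/def2-SVP and ωB97M-V/def2-TZVP this step's barrier moves by -3.2 kcal/mol: from 33.0 kcal/mol to 29.8 kcal/mol. The class's own record, 83 steps computed alike: a median move of -3.5 kcal/mol, eight of ten from -4.1 kcal/mol to -2.8 kcal/mol: this step lies inside that span. The barrier at B3LYP-D3(BJ)/def2-SVP with the class's median added came within 0.7 kcal/mol of the barrier at ωB97M-V/def2-TZVP in eight of ten or more of these steps: allow for as much on a next step of the class. For this step the sum is 29.5 kcal/mol and the barrier at ωB97M-V/def2-TZVP 29.8 kcal/mol: 0.3 kcal/mol apart, within the allowance; without the median added the miss is 3.2 kcal/mol; this step is itself among the 83 steps counted.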